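Student: Here is the step, `FC(F)(F)c1cccc([C:7]#[N+:8][CH2-:5])c1.N#CC[N:1]=[CH2:3]>>N#CC[N:1]1[CH2:5][N:8]=[C:7](c2cccc(C(F)(F)F)c2)[CH2:3]1`. How do I think it through from the drawing alone?

Tutor: Begin with what sits on the reacting atoms. Partner A is `[CH2-:5][N+:8]#[C:7]c1cccc(C(F)(F)F)c1`, which bears C5, C7 and N8, and partner B is `[CH2:3]=[N:1]CC#N`, which bears N1 and C3. In partner A, C7 carries an aryl ring with a trifluoromethyl group in the meta position, and a triple bond joins C7 to N8. N8 holds the formal positive charge, and C5 is a methylene end with the formal negative charge. In partner B, C3 is a methylene end, double-bonded to N1, and N1 carries a cyanomethyl group.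

The step drawn here, read from left to right, is a 1,3-dipolar cycloaddition of a nitrile ylide to an imine.

Now compare the two sides of the drawing. C7-C3 forms, C5-N1 forms, C7-N8 drops to a double bond, and C3-N1 drops to a single bond. The product as drawn holds a five-membered ring. What, then, does the saddle point look like, and how long are the two new bonds there?

The optimised structure has 2.20 Å for C7-C3 and 2.52 Å for C5-N1 at the transition state. Compare C7-C3 measuring 1.52 Å at the product end of the path and C5-N1 measuring 1.47 Å.

To follow the bonds further, one definition helps: by bond order is meant the Wiberg bond order in the IAO basis, by charge the IAO charge, at B3LYP-D3(BJ)/def2-SVP. How far has each new bond come? C7-C3 has made 32% of its change in bond order at the transition state, and C5-N1 has made 20% of its change in bond order. Of the bonds already present, the saddle point has a C3-N1 bond order of 1.65 and a C5-N8 bond order of 1.52. The saddle point is early.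

Which way do electrons move between the partners? Partner A has given up 0.20 e of charge at the transition state, and partner B has taken up 0.20 e of charge at the transition state. Which pair of frontier orbitals stands closer? In the calculation, the gap from the HOMO of partner B to the LUMO of partner A at B3LYP-D3(BJ)/def2-SVP, 5.7 eV, is larger than the gap from the HOMO of partner A to the LUMO of partner B at B3LYP-D3(BJ)/def2-SVP, 4.8 eV.

Next come the energies, and here the level is ωB97M-V/def2-TZVP//B3LYP-D3(BJ)/def2-SVP in the gas phase, the energies are given in free energy (harmonic, 1 atm) and a barrier is counted from the complex of the two partners, unless something else is named. What does it cost to bend each partner into shape? The electronic distortion energy of partner A at B3LYP-D3(BJ)/def2-SVP in the gas phase, 11.4 kcal/mol, is larger than that of partner B, 6.7 kcal/mol. Once bent, the two partners meet with an electronic interaction energy of -19.6 kcal/mol between the two distorted partners at the transition state at B3LYP-D3(BJ)/def2-SVP in the gas phase.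

How high is the climb, then? The calculation gives a barrier that comes to 10.7 kcal/mol above the complex of the two partners, in free energy (harmonic, 1 atm) at ωB97M-V/def2-TZVP//B3LYP-D3(BJ)/def2-SVP in the gas phase. And where does the step end? Its end comes with a reaction energy of -57.1 kcal/mol between the minima at the two ends of the path, in free energy (harmonic, 1 atm) at ωB97M-V/def2-TZVP//B3LYP-D3(BJ)/def2-SVP in the gas phase.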